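Read the groups off the drawing: `CC(=O)[N-:2]/[N+:7](C)=[N:9]/C.c1coc([C:4]#[CH:3])c1>>CC(=O)[N:2]1[N:7](C)[N:9](C)[CH:3]=[C:4]1c1ccco1`. The step drawn here, read from left to right, is a 1,3-dipolar cycloaddition of an azimine to an alkyne. The azimine is a chain of three nitrogens, and its end atom N2 carries an acetyl group and the formal negative charge. The middle atom N7 carries a methyl group and the formal positive charge. The other end atom, N9, carries a methyl group as well and is joined to N7 by a double bond, while N2 is joined to N7 by a single bond. In the alkyne, C3 is the end carbon and bears one hydrogen, and C4 is the inner carbon and bears a furan ring, attached through the ring carbon next to the furan oxygen. C3 and C4 are joined by a triple bond. Two bonds form: N9-C3 ties the methyl-bearing end of the azimine to the carbon with the hydrogen, and N2-C4 ties the acetyl-bearing end to the carbon with the furan. N9-N7 drops to a single bond. C3-C4 drops to a double bond. N2, N7, N9, C3 and C4 make up a five-membered ring in the product, which carries no formal charges. A barrier is counted from the separated molecules; the geometries are those optimised in the gas phase, and a solvent model enters by single-point energies on them; one level serves throughout, B3LYP-D3(BJ)/def2-SVP, and the energies are electronic. From a conductor-like polarizable continuum model of acetonitrile to the SMD (solvation model based on density) continuum model of acetonitrile this step's barrier goes from 7.2 kcal/mol to 6.8 kcal/mol, a shift of -0.4 kcal/mol with the change of model. Looking at all 418 counted steps of this class, the shifts centre on a median of -1.0 kcal/mol, with eight of ten inside -1.5 kcal/mol to -0.5 kcal/mol; this step, itself counted, lies above that span. When a further step of the class is taken up, to get the barrier in the SMD model of acetonitrile, take 1.0 kcal/mol off the one in the conductor-like model of acetonitrile; the margin that goes with the estimate is 0.5 kcal/mol (so far does the span reach from its median); the margin tells how well the one model's barrier can stand in for the other's, nothing on either model's accuracy. For the step at hand, 7.2 kcal/mol less 1.0 kcal/mol gives 6.2 kcal/mol, and the calculation in the SMD model of acetonitrile has 6.8 kcal/mol, and that leaves 0.6 kcal/mol, outside the margin; with nothing taken off the gap would be 0.4 kcal/mol: on this step the rule does worse than leaving the barrier as it is.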